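`C[C@@H]1[C@@H]([N+](=O)[O-])[C@@H:2]2[N:6]=[N:1][C@@:4]1(C)[N:8]=[N:9]2`

C2 carries a single hydrogen and is bonded to the ring carbon that bears the nitro group; C4 carries a methyl group and is bonded to the ring carbon that bears the other methyl group. The nitro group is the one unit with formal charges, a positive nitrogen and a negative oxygen. C2 and C4 are the two bridgeheads of a bicyclic skeleton, and three bridges of two atoms each run between them: the nitrogen pair N6 and N1, the nitrogen pair N8 and N9, and the two substituted ring carbons. Each nitrogen pair is joined by a double bond. Any two of the bridges close a six-membered ring, and the skeleton holds eight ring atoms. The step as drawn is `C[C@@H]1[C@@H]([N+](=O)[O-])[C@@H:2]2[N:6]=[N:1][C@@:4]1(C)[N:8]=[N:9]2>>C[C@@H]1[C@@H]([N+](=O)[O-])[CH:2]=[N:6][N:1]=[C:4]1C.[N:9]#[N:8]`.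

Reading across the arrow, C4-N8 breaks and N9-C2 breaks, and the bridge of N8 and N9 leaves the skeleton. These are the two bonds that break, and no bond forms between atoms that were unconnected. N8-N9 rises to a triple bond, and the departing pair is dinitrogen, `N#N`. The remaining atoms make up `C[C:4]1=[N:1][N:6]=[CH:2][C@H]([N+](=O)[O-])[C@H]1C`, a six-membered ring of C2, N6, N1, C4 and the two substituted carbons. In this ring C2-N6 rises to a double bond, C4-N1 rises to a double bond, and N6-N1 drops to a single bond. The bridge of N6 and N1 thus trades one central double bond for two outer ones. C2 keeps its hydrogen and C4 its methyl group, and the nitro group and the second methyl group stay on their carbons. How high is the barrier to this loss of dinitrogen?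

No structure was relaxed in a solvent: each number there rests on single points at the gas-phase geometries and is set against the gas phase; energies are electronic, at B3LYP-D3(BJ)/def2-SVP, the barrier counted from the minimum at the reactant end of the path; 0.5 kcal/mol or less counts as about the same. In the calculation, the loss of dinitrogen has a barrier of 8.6 kcal/mol in the gas phase. With the conductor-like model, acetonitrile raises the barrier by 0.1 kcal/mol; toluene raises it by 0.1 kcal/mol: both count as about the same as in the gas phase. With SMD, acetonitrile raises the barrier by 0.3 kcal/mol; toluene raises it by 0.1 kcal/mol: both count as about the same as in the gas phase. For each solvent the two continuum models, the conductor-like one and SMD, give barriers within 0.5 kcal/mol of each other. The charges are IAO charges. The labelled atoms are the bridgehead carbons C2 and C4 and the nitrogens N6, N1, N8 and N9 of the two bridges; at them C4-N8 and N9-C2 break, C4-N1 and C2-N6 rise to double bonds, N8-N9 rises to a triple bond, and N6-N1 drops to a single bond. The labelled atoms bear about as much charge, whatever its sign, at the transition state as at the reactant end of the path. Take 100 steps computed alike whose labelled atoms bear about as much charge, signs aside, at the transition state: acetonitrile in the conductor-like model lowers the barrier in 54 of them, leaves it about the same in 33 and raises it in 13; this step is among the 33 with about the same barrier; in SMD acetonitrile leaves this step's barrier about the same.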